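How far can the median of a class stand in for one of its members? I want to test that on one case, and I start with the drawings.

The reaction is `C[C-:4]=[NH2+:6].C=CC(N)N=[CH2:3]>>C=CC(N)/N=[CH:3]/[CH:4](C)[NH2:6]`. I have two reactants. One is `C[C-:4]=[NH2+:6]`, where C4 carries the negative formal charge and N6 the positive one. The other is `C=CC(N)N=[CH2:3]`, where C3 is the terminal carbon of the carbon-nitrogen double bond and H3 is a hydrogen on it. The product is `C=CC(N)/N=[CH:3]/[CH:4](C)[NH2:6]`. I read off the changes. C4-H3 forms. C4-C3 forms. C3-H3 breaks. So C4 ends up between C3 and H3, and the formal charges on C4 and N6 are gone in the product. At the transition state C3, C4 and H3 make a ring of three atoms, and N6 lies outside it.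

Now the class. By what are its members one class?

The class is defined by the bonds that form, break and change their bond order (C4-H3 and C4-C3 form, C3-H3 breaks, and C4-N6 changes its bond order), by two reactant molecules and by the RGD1 data set, computed anew at B3LYP-D3(BJ)/def2-SVP; nothing else is shared by rule. The numbers of the class are counted over 36 of the reactions of this class from the RGD1 data set that we have computed anew, each with a path of our own that joins its two ends.

I need an energy now, and I fix the convention once: the level is ωB97M-V/def2-TZVP//B3LYP-D3(BJ)/def2-SVP in the gas phase and the energies are given in electronic energy, unless something else is named; a barrier is counted from the complex of the two partners. My anchor is a median barrier of the class of 29.7 kcal/mol in electronic energy above the complex of the two partners. Toward the top of the spread the card has a 90th-percentile barrier of the class of 39.7 kcal/mol. For the other end of the path it has a median reaction energy of the class of -51.1 kcal/mol in electronic energy.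

What does the card say for my case before anything is computed for it? Here the class card's estimate of 29.7 kcal/mol for the barrier in electronic energy above the complex of the two partners at ωB97M-V/def2-TZVP//B3LYP-D3(BJ)/def2-SVP in the gas phase, made without this reaction, came out 1.3 kcal/mol too low. How reliable is this kind of estimate across the class? The count over the class yields a mean absolute error of 5.3 kcal/mol for the card's own estimate of the barrier in electronic energy (the median of the other members), each member left out in turn. In addition, for 33% of the members the left-out estimate lies within two kcal/mol of the calculated barrier.

Now the case itself. The calculation finds a barrier of 31.0 kcal/mol in electronic energy above the complex of the two partners at ωB97M-V/def2-TZVP//B3LYP-D3(BJ)/def2-SVP in the gas phase. Between the two ends of the path it has a reaction energy of -50.3 kcal/mol in electronic energy between the minima at the two ends of the path at ωB97M-V/def2-TZVP//B3LYP-D3(BJ)/def2-SVP in the gas phase.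

The lengths remain. What does the class offer for the two bonds to H3? The card has a 90th-percentile C4-H3 length of 1.24 Å at the transition states of the class and a 10th-percentile C3-H3 length of 1.36 Å. I take the three bonds of my case one at a time. For the new bond to hydrogen, the class card's estimate of 1.22 Å for C4-H3 at the transition state, made without this reaction, came out 0.01 Å too long. For the new carbon-carbon bond, the class card's estimate of 2.29 Å for C4-C3 at the transition state, made without this reaction, came out 0.11 Å too short. For the third bond, the class card's estimate of 1.45 Å for C3-H3 at the transition state, made without this reaction, came out 0.09 Å too short. The optimised saddle point of this reaction has C4-H3 at 1.21 Å and C4-C3 at 2.40 Å and C3-H3 at 1.54 Å at the transition state.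

How far has each bond come there? For that I need a yardstick: the bond orders are of Wiberg's kind, in the IAO basis, at B3LYP-D3(BJ)/def2-SVP. On the two new bonds, C4-H3 is further along than C4-C3 at the transition state. Next I set the carbon-carbon bond beside the breaking one: at the transition state, C4-C3 is less advanced than C3-H3. And where along the path does the saddle point lie? By the computed progress of the bonds, this is a central transition state.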